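In `C[C:3](=[CH2:8])[O:9][CH2:2][C:1]#[C:4]c1ccc(C#N)cc1>>C[C:3]([CH2:8][C:4](c1ccc(C#N)cc1)=[C:1]=[CH2:2])=[O:9]`, the job is to make C8-C4 and to break O9-C2. As drawn, from left to right, this step is a propargyl Claisen-type [3,3]-sigmatropic rearrangement to an allene.

Let me walk along the chain the way I would on a drawing at my desk. C8 is the methylene end of the enol ether, and C3 carries the methyl group and O9. O9 is tied through the methylene C2 to the alkyne carbon C1. C4 is the other alkyne carbon, and it bears the aromatic ring with the cyano group. The rest of the drawing has to reshuffle as well. C3-O9 rises to a double bond, which leaves a ketone. C8-C3 drops to a single bond. C2-C1 rises to a double bond, and C1-C4 goes from a triple bond to a double bond, which gives the allene with C1 at its centre. At the saddle point the reacting atoms C8, C3, O9, C2, C1 and C4 form a ring of six atoms.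

What I want from the calculation is plain. How high is the barrier for this reshuffle, what is the reaction energy, and how far do those two numbers differ from one level of theory to another?

The saddle point and the minima on both sides were optimised at B3LYP-D3(BJ)/def2-SVP, and every other level here is a single point on those structures. The setting, unless another is named: electronic energy, B3LYP-D3(BJ)/def2-SVP, the gas phase, with a barrier measured from the reactant at its lowest located minimum. The climb to the saddle point comes out as a barrier of 28.2 kcal/mol at B3LYP-D3(BJ)/def2-SVP in the gas phase, in electronic energy, above the reactant at its lowest located minimum. The step as a whole carries a reaction energy of -24.8 kcal/mol at B3LYP-D3(BJ)/def2-SVP in the gas phase, in electronic energy, between the reactant and the product, each at its lowest located minimum.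

What does a change of basis set alone do to those numbers? On the same structures, the calculation returns a barrier of 27.8 kcal/mol at B3LYP-D3(BJ)/def2-TZVP//B3LYP-D3(BJ)/def2-SVP in the gas phase, in electronic energy, above the reactant at its lowest located minimum. The step then carries a reaction energy of -23.7 kcal/mol at B3LYP-D3(BJ)/def2-TZVP//B3LYP-D3(BJ)/def2-SVP in the gas phase, in electronic energy, between the reactant and the product, each at its lowest located minimum. From B3LYP-D3(BJ)/def2-SVP to B3LYP-D3(BJ)/def2-TZVP//B3LYP-D3(BJ)/def2-SVP the barrier, counted from the reactant at its lowest located minimum, moves by 0.4 kcal/mol: the two values count as about the same; both barriers are in electronic energy in the gas phase.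

And with another functional on that basis set? The saddle point now stands at a barrier of 32.7 kcal/mol at ωB97M-V/def2-TZVP//B3LYP-D3(BJ)/def2-SVP in the gas phase, in electronic energy, above the reactant at its lowest located minimum. For the whole step I read a reaction energy of -23.4 kcal/mol at ωB97M-V/def2-TZVP//B3LYP-D3(BJ)/def2-SVP in the gas phase, in electronic energy, between the reactant and the product, each at its lowest located minimum. From B3LYP-D3(BJ)/def2-SVP to ωB97M-V/def2-TZVP//B3LYP-D3(BJ)/def2-SVP the barrier, counted from the reactant at its lowest located minimum, rises by 4.5 kcal/mol; both barriers are in electronic energy in the gas phase.

Which numbers come from the remaining level, where functional and basis set both differ? The saddle point here stands at a barrier of 32.0 kcal/mol at ωB97X-D/6-311+G(d,p)//B3LYP-D3(BJ)/def2-SVP in the gas phase, in electronic energy, above the reactant at its lowest located minimum. The step carries a reaction energy of -25.8 kcal/mol at ωB97X-D/6-311+G(d,p)//B3LYP-D3(BJ)/def2-SVP in the gas phase, in electronic energy, between the reactant and the product, each at its lowest located minimum. From B3LYP-D3(BJ)/def2-SVP to ωB97X-D/6-311+G(d,p)//B3LYP-D3(BJ)/def2-SVP the barrier, counted from the reactant at its lowest located minimum, rises by 3.8 kcal/mol; both barriers are in electronic energy in the gas phase.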